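`N#Cc1ccc([C:1]([C:3]2=[C:8]([CH3:4])CCC2)=[O:5])cc1`

Both reactions start from the same five-membered ring, with a methyl carbon, C4, on C8 and a ketone carbon, C1, on the neighbouring ring carbon C3. Both also move the same atom: H4 leaves C4 and lands on the ketone oxygen O5. With the 4-cyanophenyl group on C1 the step is drawn as `N#Cc1ccc([C:1]([C:3]2=[C:8]([CH3:4])CCC2)=[O:5])cc1>>N#Cc1ccc(/[C:1](=[C:3]2\CCC[C:8]2=[CH2:4])[OH:5])cc1`, and with the 3-fluorophenyl group on C1 it is drawn as `Fc1cccc([C:1]([C:3]2=[C:8]([CH3:4])CCC2)=[O:5])c1>>Fc1cccc(/[C:1](=[C:3]2\CCC[C:8]2=[CH2:4])[OH:5])c1`.

Reading the drawing as a bench chemist, H4-C4 breaks and H4-O5 forms. In the same step, C4-C8 rises to a double bond, C3-C1 rises to a double bond, C8-C3 drops to a single bond and C1-O5 drops to a single bond.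

The one change is the aromatic ring on C1. C1 keeps its neighbours throughout, and it is bonded to O5, the atom that gains a bond. That leaves plain questions. How high is the barrier for each member? Where does H4 stand at the top of the climb? Where does each reaction end?

Unless the sentence names something else, read every energy as electronic energy at ωB97M-V/def2-TZVP on geometries from B3LYP-D3(BJ)/def2-SVP in the gas phase and every barrier as measured from the reactant at its lowest located minimum. Side by side, from the 3-fluorophenyl member to the 4-cyanophenyl member the barrier in electronic energy above the reactant at its lowest located minimum at ωB97M-V/def2-TZVP//B3LYP-D3(BJ)/def2-SVP in the gas phase goes down by 1.2 kcal/mol, from 31.8 kcal/mol to 30.6 kcal/mol.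

Now the transition states, one member at a time. By bond order is meant the Wiberg bond order in the IAO basis, at B3LYP-D3(BJ)/def2-SVP. The group stands on the atom bonded to O5. The bond to ask about is H4-O5, and with it H4-C4, at the other end of the chain. How do these two compare in the 4-cyanophenyl member? The calculation finds that H4-C4 and H4-O5 are about equally far along at the transition state of the 4-cyanophenyl member. And in the 3-fluorophenyl member? Here H4-C4 and H4-O5 are about equally far along at the transition state of the 3-fluorophenyl member.

Where does each saddle point sit on its path? For this pair, the transition state is central in both members. Looking at the bond changes across the pair, the two members are about the same in the mean share of their change in bond order that the two forming and breaking bonds have made, the share of its change in bond order that H4-O5 has made, the share of its change in bond order that H4-C4 has made and the synchronicity, all at the transition state.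

Then the end of the step, where each product carries the former H4 on O5 and a methylene end at C4. For these products, the reaction energy in electronic energy between the reactant and the product, each at its lowest located minimum at ωB97M-V/def2-TZVP//B3LYP-D3(BJ)/def2-SVP in the gas phase for the 4-cyanophenyl member, 11.5 kcal/mol, is lower than that for the 3-fluorophenyl member, 12.8 kcal/mol.

How far does the barrier comparison hang on the method? For the pair, the barrier in electronic energy above the reactant at its lowest located minimum at B3LYP-D3(BJ)/def2-SVP in the gas phase for the 3-fluorophenyl member, 28.1 kcal/mol, is higher than that for the 4-cyanophenyl member, 26.8 kcal/mol.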